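On seeing `Clc1ccccc1C[N:9]1CC=C(c2nc3ccccc3s2)CC1.[CH3:7][Cl:4]>>Clc1ccccc1C[N@+:9]1([CH3:7])CC=C(c2nc3ccccc3s2)CC1.[Cl-:4]`, the forecaster thought of charge. As drawn, from left to right, this step is a displacement of halide from an alkyl halide by a tertiary amine. Neutral partners should give a separated ammonium chloride pair, and the forecaster reasoned that the whole electrostatic cost would fall on the barrier.

What does the nitrogen bring to that cost? The forecaster argued that the allylic and benzylic substituents and the ortho chlorine would pull slightly on the lone pair of N9. That should make this nitrogen somewhat less nucleophilic than a simple trialkylamine. And what could offset it? The forecaster judged that the large polarisable framework should help stabilise the developing dipole. The departing chloride might also pick up weak contacts with the hydrogens next to the nitrogen. The forecaster concluded that these effects would roughly cancel, and that the barrier would stand a little below that of small amines.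

What of the two distances? The forecaster reasoned that chloride would have to be well separated before the ion pair could gain stabilisation, so C7-Cl4 should be clearly stretched. N9-C7 should be fairly advanced at the transition state, and the forecaster thought that a good tertiary amine nucleophile would make that transition state slightly earlier than with ammonia.

An energy needs its terms fixed first. Here the level is OrbMol v2 in the gas phase, energies are told in electronic energy and a barrier is measured from the complex of the two partners, save where something else is named. The level is a learned one: OrbMol v2, a neural network potential that copies ωB97M-V/def2-TZVPD; only one starting conformer was followed. How high is the step, then? The reactants face a 30.8 kcal/mol barrier. The blind forecast of 25.0 kcal/mol for the barrier turned out 5.8 kcal/mol too low.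

What do bond orders and charges stand for in what comes next? Charges are GFN2-xTB charges and bond orders are Wiberg bond orders from GFN2-xTB, on the potential's geometries. Which way has charge gone between the two partners? The substrate has given up charge at the transition state, and the chloromethane has taken up charge at the transition state. How much bonding do the two changing bonds carry in that same picture? The calculation reports an N9-C7 bond order of 0.41 at the transition state and a C7-Cl4 bond order of 0.51.

What do the lengths say, taken one bond at a time? The yardstick for N9-C7 is an N9-C7 distance of 1.50 Å at the product end of the path, and the calculation finds an N9-C7 distance of 1.93 Å at the transition state. The forecast of 1.98 Å for N9-C7 turned out 0.05 Å too long, which counts as a hit. The remaining question concerns the carbon-chlorine bond. Its yardstick is a C7-Cl4 distance of 1.78 Å at the reactant end of the path, and the optimised structure has a C7-Cl4 distance of 2.32 Å at the transition state. The forecast of 2.42 Å for C7-Cl4 turned out 0.10 Å too long, which counts as a hit.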